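`O=[C:3]=[CH:8]F.CC(C)(C)[CH:4]=[O:2]`

Two bonds have to be made here: C8-C4 forms and C3-O2 forms, and in the same step C8-C3 drops to a single bond and C4-O2 drops to a single bond. Every atom of the two reactants stands in the product, and nothing leaves. The whole change is written `O=[C:3]=[CH:8]F.CC(C)(C)[CH:4]=[O:2]>>CC(C)(C)[C@@H:4]1[C@H:8](F)[C:3](=O)[O:2]1`.

The first reactant is fluoroketene, `O=[C:3]=[CH:8]F`. Its central carbon, C3, carries a terminal oxygen through one double bond and is joined to the end carbon, C8, through the other, and it bears no hydrogen. C8 carries one fluorine and one hydrogen. The second reactant is pivalaldehyde, `CC(C)(C)[CH:4]=[O:2]`. Its carbonyl carbon, C4, is doubly bonded to the oxygen O2 and carries one hydrogen and a tert-butyl group. The quaternary carbon of that group is bonded directly to C4 and bears three methyl groups.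

The product is the beta-lactone `CC(C)(C)[C@@H:4]1[C@H:8](F)[C:3](=O)[O:2]1`. Its ring has four members: three carbons and one oxygen. Going round it from the ring oxygen O2 leads to C4, then to C8, then to C3, and back to O2. The fluoroketene supplies C3 and C8, and the aldehyde supplies C4 and O2. Each group stays on the atom that carried it in the reactants: the tert-butyl group and a hydrogen on C4, the fluorine and a hydrogen on C8. The two substituents therefore stand on adjacent ring carbons. The terminal oxygen of the fluoroketene stays on C3, which is now the carbonyl carbon of the lactone, and O2 is now the ring oxygen of the ester. As drawn, C4 and C8 are both stereocentres.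

A card of this reaction's class is counted over 31 reactions that we have computed ourselves, each with a path that joins its two ends; each is, as drawn, a [2+2] cycloaddition of a ketene with a carbonyl compound to a beta-lactone; all of them pair a monosubstituted ketene with an aliphatic aldehyde, come from parent structures in which the group on the ketene's end carbon and the group on the aldehyde's carbonyl carbon are varied, and have 9 to 12 non-hydrogen atoms in all. A barrier counts from the separated molecules; all energies are electronic, at ωB97M-V/def2-TZVP//B3LYP-D3(BJ)/def2-SVP in the gas phase. On the card the middle eight tenths of the barriers run from 11.7 kcal/mol to 23.1 kcal/mol, around a median of 17.9 kcal/mol. Tried on its own members, each left out in turn, the median of the others misses the calculated barrier by 3.3 kcal/mol on the mean; 48% of these estimates lie within two kcal/mol. Left out in its turn, this reaction is given 17.9 kcal/mol. The barrier from the calculation itself is 13.1 kcal/mol. That lies inside the span of the card's middle eight tenths. The estimate is 4.8 kcal/mol too high; this miss is larger than the card's mean error, 3.3 kcal/mol. At the saddle point, C8-C4 measures 2.10 Å to 2.45 Å in eight of ten of the card's reactions, 2.33 Å by the card's estimate and 2.33 Å in the calculation; C3-O2 measures 1.68 Å to 2.10 Å in eight of ten of the card's reactions, 1.81 Å by the card's estimate and 1.88 Å in the calculation. Judged by how far the bond changes have come, the transition state is early.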